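The question: for the step `COC(=O)OC[C@@:2]1([Cl:6])[N:8]=[N:4]1>>COC(=O)OC[C:2][Cl:6].[N:8]#[N:4]`, how high is the barrier, and how far does that number differ from one level of theory to another?

Two bonds have to break, C2-N8 and C2-N4, and none is drawn as forming. Both run from the ring carbon C2 to a ring nitrogen. The reactant `COC(=O)OC[C:2]1([Cl:6])[N:8]=[N:4]1` carries a three-membered ring of one carbon and two nitrogens. N8 and N4 share a double bond in that ring, and on the right they stand as the triple-bonded molecule `N#N`. C2 also bears Cl6 and a methylene group, which leads through oxygen to the methyl carbonate. In `COC(=O)OC[C:2][Cl:6]` C2 has two bonds left, one to Cl6 and one to that methylene carbon.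

As drawn, from left to right, this step is a loss of dinitrogen from a diazirine to a carbene.

The saddle point and the minima on both sides were optimised at B3LYP-D3(BJ)/def2-SVP, and every other level here is a single point on those geometries. How high is the barrier at the geometry's own level? What does each further level give on the same structures? What separates the two sides of the step in energy? And how far does each further level differ from the geometry's own number?

The level is B3LYP-D3(BJ)/def2-SVP in the gas phase and the energies are given in electronic energy, unless something else is named; a barrier is counted from the reactant at its lowest located minimum.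

Getting over the saddle point takes a 32.0 kcal/mol barrier in electronic energy above the reactant at its lowest located minimum at B3LYP-D3(BJ)/def2-SVP in the gas phase. On the same structures, the calculation gives a 31.1 kcal/mol barrier in electronic energy above the reactant at its lowest located minimum at B3LYP/6-31G(d)//B3LYP-D3(BJ)/def2-SVP in the gas phase. The next single point yields a 30.8 kcal/mol barrier in electronic energy above the reactant at its lowest located minimum at B3LYP-D3(BJ)/6-31G(d)//B3LYP-D3(BJ)/def2-SVP in the gas phase. Then comes a 38.2 kcal/mol barrier in electronic energy above the reactant at its lowest located minimum at PBE0-D3(BJ)/def2-SVP//B3LYP-D3(BJ)/def2-SVP in the gas phase. A further single point returns a 34.6 kcal/mol barrier in electronic energy above the reactant at its lowest located minimum at M06-2X/def2-TZVP//B3LYP-D3(BJ)/def2-SVP in the gas phase. The remaining one brings a 33.9 kcal/mol barrier in electronic energy above the reactant at its lowest located minimum at ωB97X-D/def2-TZVP//B3LYP-D3(BJ)/def2-SVP in the gas phase.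

Now the two sides of the step, with the carbene and dinitrogen apart. The geometry's own level yields a reaction energy in electronic energy between the separate, relaxed molecules of the two sides at B3LYP-D3(BJ)/def2-SVP in the gas phase that comes to 11.4 kcal/mol. The same list of levels continues with a reaction energy in electronic energy between the separate, relaxed molecules of the two sides at B3LYP/6-31G(d)//B3LYP-D3(BJ)/def2-SVP in the gas phase that comes to 10.1 kcal/mol. Next stands a reaction energy in electronic energy between the separate, relaxed molecules of the two sides at B3LYP-D3(BJ)/6-31G(d)//B3LYP-D3(BJ)/def2-SVP in the gas phase that comes to 12.9 kcal/mol. Then comes a reaction energy in electronic energy between the separate, relaxed molecules of the two sides at PBE0-D3(BJ)/def2-SVP//B3LYP-D3(BJ)/def2-SVP in the gas phase that comes to 20.0 kcal/mol. The step also has a reaction energy in electronic energy between the separate, relaxed molecules of the two sides at M06-2X/def2-TZVP//B3LYP-D3(BJ)/def2-SVP in the gas phase that comes to 8.2 kcal/mol. The list closes with a reaction energy in electronic energy between the separate, relaxed molecules of the two sides at ωB97X-D/def2-TZVP//B3LYP-D3(BJ)/def2-SVP in the gas phase that comes to 7.4 kcal/mol.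

What remains is the shift of each barrier against the geometry's own level, taken in the same order. To begin, going from B3LYP-D3(BJ)/def2-SVP to B3LYP/6-31G(d)//B3LYP-D3(BJ)/def2-SVP, in electronic energy in the gas phase, moves the barrier, counted from the reactant at its lowest located minimum, by 0.9 kcal/mol, which counts as about the same. Next, going from B3LYP-D3(BJ)/def2-SVP to B3LYP-D3(BJ)/6-31G(d)//B3LYP-D3(BJ)/def2-SVP, in electronic energy in the gas phase, lowers the barrier, counted from the reactant at its lowest located minimum, by 1.2 kcal/mol. For the third single point, going from B3LYP-D3(BJ)/def2-SVP to PBE0-D3(BJ)/def2-SVP//B3LYP-D3(BJ)/def2-SVP, in electronic energy in the gas phase, raises the barrier, counted from the reactant at its lowest located minimum, by 6.2 kcal/mol. For the fourth, going from B3LYP-D3(BJ)/def2-SVP to M06-2X/def2-TZVP//B3LYP-D3(BJ)/def2-SVP, in electronic energy in the gas phase, raises the barrier, counted from the reactant at its lowest located minimum, by 2.6 kcal/mol. Finally, going from B3LYP-D3(BJ)/def2-SVP to ωB97X-D/def2-TZVP//B3LYP-D3(BJ)/def2-SVP, in electronic energy in the gas phase, raises the barrier, counted from the reactant at its lowest located minimum, by 1.9 kcal/mol.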